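The forecaster thought at first sight that a trifluoromethyl group on a diene would make a reluctant donor. What exactly was in view? The step as drawn is `FC(F)(F)[C:3]([CH:6]=[CH2:7])=[CH2:9].C[C:4](C)=[CH:1]C(=O)C(F)(F)F>>C[C:4]1(C)[CH2:7][CH:6]=[C:3](C(F)(F)F)[CH2:9][C@H:1]1C(=O)C(F)(F)F`. As drawn, from left to right, this step is a Diels-Alder reaction. Partner A is `[CH2:7]=[CH:6][C:3](=[CH2:9])C(F)(F)F`, which bears C3, C6, C7 and C9, and partner B is `C[C:4](C)=[CH:1]C(=O)C(F)(F)F`, which bears C1 and C4.

What can be read off the drawing alone? In partner A, C3 carries the trifluoromethyl group, and the double bonds C3-C9 and C7-C6 are joined through C6-C3. In partner B, C4 carries two methyl groups, C1 carries one hydrogen and the trifluoroacetyl group, and C4-C1 is the double bond. Two bonds form, C7-C4 and C9-C1. The product ring has six members: C1, C4, C7, C6, C3 and C9. C7-C6, C3-C9 and C4-C1 drop to a single bond, and C6-C3 rises to a double bond. The path in question is exo, with the carbonyl of the trifluoroacetyl group s-cis to the C4-C1 double bond.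

What would all this mean for the reaction? The forecaster reasoned that the trifluoroacetyl group would activate partner B. It concluded that both partners would still be electron-poor, and that the match between them would be weak. The forecaster thought the two methyl groups on C4 would stand in the way of C7. It reasoned that C7-C4 should therefore stay long at the transition state. The forecaster expected C9-C1 to be the shorter of the two because C1 would be open to approach. The forecaster argued that the barrier in free energy would have to pay for the lost freedom of two molecules, for the methyl groups and for the poor electronic match. The forecaster concluded that one short bond and one long bond would place the transition state centrally between reactants and product.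

Each of these claims needs its own number. What follows is free energy (harmonic, 1 M) at ωB97M-V/def2-TZVP on geometries from B3LYP-D3(BJ)/def2-SVP in the gas phase, with each barrier counted from the separated molecules, wherever nothing else is named.

How high is the climb? In the calculation the two partners face a barrier that comes to 33.4 kcal/mol in free energy (harmonic, 1 M) above the separated molecules at ωB97M-V/def2-TZVP//B3LYP-D3(BJ)/def2-SVP in the gas phase. The blind forecast of 34.0 kcal/mol for the barrier in free energy (harmonic, 1 M) above the separated molecules at ωB97M-V/def2-TZVP//B3LYP-D3(BJ)/def2-SVP in the gas phase came out 0.6 kcal/mol too high, which counts as a hit.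

What stands at the far end of the path? Ring closure brings a reaction energy that comes to -26.1 kcal/mol in free energy (harmonic, 1 M) between the separate, relaxed molecules of the two sides at ωB97M-V/def2-TZVP//B3LYP-D3(BJ)/def2-SVP in the gas phase. Does the path stop anywhere on the way there? The path has a single stage. Which pair of frontier orbitals lies closer across the two partners? The gap from the HOMO of partner B to the LUMO of partner A at B3LYP-D3(BJ)/def2-SVP, 5.9 eV, is larger than the gap from the HOMO of partner A to the LUMO of partner B at B3LYP-D3(BJ)/def2-SVP, 5.0 eV.

Now the distances, one bond at a time. How close has C7 come to C4? The optimised structure has C7-C4 measuring 2.14 Å at the transition state. The forecast of 2.65 Å for C7-C4 came out 0.51 Å too long.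

And C9 on its way to C1? Here the geometry shows C9-C1 measuring 2.38 Å. The forecast of 2.10 Å for C9-C1 came out 0.28 Å too short.

What is the yardstick for these distances? The finished ring supplies C7-C4 measuring 1.54 Å at the product end of the path and C9-C1 measuring 1.54 Å.

Distance alone leaves open how much bonding has appeared. By bond order is meant the Wiberg bond order in the IAO basis, by charge the IAO charge, at B3LYP-D3(BJ)/def2-SVP. The saddle point carries a bond order of 0.41 for C7-C4 at the transition state and a bond order of 0.29 for C9-C1. Inside partner A stand a bond order of 1.33 for C6-C3, a bond order of 1.47 for C7-C6 and a bond order of 1.51 for C3-C9. Inside partner B stands a bond order of 1.35 for C4-C1.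

How far has each new bond come on its own scale? C7-C4 stands at 41% of its change in bond order, and C9-C1 stands at 30% of its change in bond order. Across the pair, on average the two forming bonds stand at 36% of their change in bond order, and the calculation assigns a synchronicity of 0.84 at the transition state.

Where, then, does the transition state stand? The blind forecast that the transition state would be central does not hold: the transition state is early.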